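`Clc1ccc([C@H:2]2[CH:7]=[CH:5][S:8]2)cc1`

Notes for later, ring-opening series. On C2 sits the group that varies, along with one hydrogen, and the ring neighbours of C2 are C7 and S8. Each reactant is a four-membered ring of C2, C7, C5 and S8, with a drawn double bond between C7 and C5. Sulfur is bonded to both C2 and C5. C2 is the one saturated ring carbon, and C7 and C5 carry one hydrogen each.

The four reactants, in the order I want to keep: the 4-chlorophenyl member is `Clc1ccc([C@H]2C=CS2)cc1`, the methyl member is `C[C@@H]1C=CS1`, the phenyl member is `C1=C[C@@H](c2ccccc2)S1` and the 4-bromophenyl member is `Brc1ccc([C@@H]2C=CS2)cc1`. With labels, the 4-chlorophenyl step looks like this: `Clc1ccc([C@H:2]2[CH:7]=[CH:5][S:8]2)cc1>>Clc1ccc(/[CH:2]=[CH:7]/[CH:5]=[S:8])cc1`. The other three do the same thing with their own group on C2.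

Bond by bond, for all four. S8-C2 breaks. C7-C2 rises to a double bond. C5-C7 drops to a single bond. S8-C5 rises to a double bond. As drawn, one bond breaks and none forms, and the ring opens into a chain that runs from the group through C2, C7 and C5 to S8, with sulfur at its end.

What differs sits directly on C2, an atom of the bond that breaks. C2 is also one end of C7-C2. Two kinds of group, then. Three members carry a benzene ring attached to C2 through one of its ring carbons: the 4-chlorophenyl, phenyl and 4-bromophenyl members. The methyl member has a single carbon with three hydrogens there, and its four-membered ring is the only ring in the molecule. Within the three ring-bearing members, the difference lies at the position para to the attachment point: chlorine, hydrogen or bromine.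

What should the group on C2 do to the barrier? The forecaster pictured a transition state in which S8-C2 would be partly gone and the new double bond at C2 only partly formed. It reasoned that C2 would carry a developing p-orbital at that point. It reasoned that a group able to overlap with that orbital would bring the barrier down. The forecaster thought that a methyl group could offer only weak overlap, so the methyl member should have the highest barrier. The forecaster argued that an aryl group would conjugate with the forming double bond and would spread out whatever character built up at C2. It expected that all three aryl members would lie below the methyl member. The forecaster reasoned that the extended conjugation of the aryl products would pull the transition state down a little further.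

Among the aryl members, a para halogen should change things only slightly. The forecaster judged that the inductive pull of a halogen would be offset by its lone-pair donation and by its polarizability. The forecaster thought that bromine would share the developing electron density better than chlorine. It expected that the 4-bromophenyl member would lie slightly below the 4-chlorophenyl member, and that both would lie very slightly below the phenyl member. The three aryl members should cluster closely, with the methyl member clearly above them.

Time to look at the calculation. Energies are given in electronic energy at ωB97M-V/def2-TZVP//B3LYP-D3(BJ)/def2-SVP in the gas phase, unless something else is named, and a barrier is counted from the reactant at its lowest located minimum.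

The blind forecast that the barriers would rise in the order the 4-bromophenyl member, the 4-chlorophenyl member, the phenyl member and the methyl member holds as far as the calculation tells them apart: in rising order of the barrier in electronic energy above the reactant at its lowest located minimum at ωB97M-V/def2-TZVP//B3LYP-D3(BJ)/def2-SVP in the gas phase: the phenyl member, 21.9 kcal/mol, and the 4-chlorophenyl member, 22.2 kcal/mol, and the 4-bromophenyl member, 22.3 kcal/mol, about the same; the methyl member, 26.5 kcal/mol. Across the four, the calculation has a range of 4.6 kcal/mol between the lowest and the highest value of the barrier in electronic energy above the reactant at its lowest located minimum at ωB97M-V/def2-TZVP//B3LYP-D3(BJ)/def2-SVP in the gas phase in the series.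

A second set of energies comes from the method behind the geometries, with a range of 6.5 kcal/mol between the lowest and the highest value of the barrier in electronic energy above the reactant at its lowest located minimum at B3LYP-D3(BJ)/def2-SVP in the gas phase in the series. Member by member, these energies give a 14.4 kcal/mol barrier in electronic energy above the reactant at its lowest located minimum at B3LYP-D3(BJ)/def2-SVP in the gas phase for the 4-chlorophenyl member and a 20.8 kcal/mol barrier in electronic energy above the reactant at its lowest located minimum at B3LYP-D3(BJ)/def2-SVP in the gas phase for the methyl member. The remaining pair has a 14.3 kcal/mol barrier in electronic energy above the reactant at its lowest located minimum at B3LYP-D3(BJ)/def2-SVP in the gas phase for the phenyl member and a 14.5 kcal/mol barrier in electronic energy above the reactant at its lowest located minimum at B3LYP-D3(BJ)/def2-SVP in the gas phase for the 4-bromophenyl member.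

Does the reaction energy change from member to member along with the barrier? In rising order of the reaction energy in electronic energy between the separate, relaxed molecules of the two sides at ωB97M-V/def2-TZVP//B3LYP-D3(BJ)/def2-SVP in the gas phase: the phenyl member, -7.2 kcal/mol, and the 4-chlorophenyl member, -6.8 kcal/mol, and the 4-bromophenyl member, -6.7 kcal/mol, about the same; the methyl member, -5.1 kcal/mol.

Next, how far the bonds have come at the saddle point. Here by bond order is meant the Wiberg bond order in the IAO basis, at B3LYP-D3(BJ)/def2-SVP. On the place of the saddle point along the path, the transition state is central in all four members.

And the breaking bond itself? The optimised structures have S8-C2 at 2.48 Å at the transition state of the 4-chlorophenyl member and S8-C2 at 2.47 Å at the transition state of the methyl member. Then come S8-C2 at 2.48 Å at the transition state of the phenyl member and S8-C2 at 2.48 Å at the transition state of the 4-bromophenyl member.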